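How high is the barrier of this step, when one saddle point can be quoted as several numbers?

Look at what sits on the reacting atoms in `Cl[C:5]([CH:9]=[C:7]=[O:6])=[O:4].COC[C:2](C)=[O:8]>>COC[C@:2]1(C)[O:4][C:5](Cl)=[CH:9][C:7](=[O:6])[O:8]1`. C5 carries a chlorine and a doubly bonded O4, and its neighbour C9 is the hydrogen-bearing carbon joined to C7, the ketene carbon that also holds O6. C2 is the ketone carbon, carrying a methyl group, a methoxymethyl group and the doubly bonded O8. Two bonds form, O4-C2 and C7-O8. C2-O8, O4-C5 and C9-C7 each drop to a single bond, and C5-C9 rises to a double bond. The drawn product has a six-membered ring.

The step drawn here, read from left to right, is a [4+2] cycloaddition of an alpha-oxoketene with a carbonyl compound to a 1,3-dioxin-4-one.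

The forecaster reasoned that a favourable orbital match between the ketene carbon and the ketone oxygen should stabilize the cyclic transition state. The forecaster expected the quaternary centre at C2 to bring some cost. It reasoned that two new sigma bonds and a ring should replace two weak pi bonds. It expected strong stabilization from turning the cumulated ketene into an ester carbonyl.

Before we talk about any height, let us fix the convention: the level is ωB97M-V/def2-TZVP//B3LYP-D3(BJ)/def2-SVP in the gas phase and the energies are given in electronic energy, unless something else is named; a barrier is counted from the separated molecules. The calculation finds a barrier of 2.9 kcal/mol in electronic energy above the separated molecules at ωB97M-V/def2-TZVP//B3LYP-D3(BJ)/def2-SVP in the gas phase. For this height, the blind forecast of 18.0 kcal/mol for the barrier in electronic energy above the separated molecules at ωB97M-V/def2-TZVP//B3LYP-D3(BJ)/def2-SVP in the gas phase was 15.1 kcal/mol too high.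

Now climb the ladder of energies, one kind at a time. The first rung is a barrier of 5.1 kcal/mol in electronic energy with zero-point energy above the separated molecules at ωB97M-V/def2-TZVP//B3LYP-D3(BJ)/def2-SVP in the gas phase. Then comes a barrier of 4.2 kcal/mol in enthalpy above the separated molecules at ωB97M-V/def2-TZVP//B3LYP-D3(BJ)/def2-SVP in the gas phase. The next rung brings a barrier of 19.3 kcal/mol in free energy (harmonic, 1 atm) above the separated molecules at ωB97M-V/def2-TZVP//B3LYP-D3(BJ)/def2-SVP in the gas phase.

The treatment of low modes after Grimme gives each vibration an entropy between that of a harmonic oscillator and that of a free rotor, closer to the rotor the softer the vibration, while zero-point energy and enthalpy stay harmonic. With that treatment the saddle point stands at a barrier of 19.4 kcal/mol in free energy (low modes after Grimme, 1 atm) above the separated molecules at ωB97M-V/def2-TZVP//B3LYP-D3(BJ)/def2-SVP in the gas phase.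

The standard state comes next, with a barrier of 17.4 kcal/mol in free energy (harmonic, 1 M) above the separated molecules at ωB97M-V/def2-TZVP//B3LYP-D3(BJ)/def2-SVP in the gas phase and a barrier of 17.5 kcal/mol in free energy (low modes after Grimme, 1 M) above the separated molecules at ωB97M-V/def2-TZVP//B3LYP-D3(BJ)/def2-SVP in the gas phase.

Where does the step lead? The path ends with a reaction energy of -14.2 kcal/mol in electronic energy between the minima at the two ends of the path at ωB97M-V/def2-TZVP//B3LYP-D3(BJ)/def2-SVP in the gas phase. The same two minima give a reaction energy of -12.1 kcal/mol in electronic energy between the minima at the two ends of the path at B3LYP-D3(BJ)/def2-SVP in the gas phase. The two sides show a reaction energy of -19.7 kcal/mol in electronic energy between the separate, relaxed molecules of the two sides at ωB97M-V/def2-TZVP//B3LYP-D3(BJ)/def2-SVP in the gas phase. The blind forecast of -21.0 kcal/mol for the reaction energy in electronic energy between the separate, relaxed molecules of the two sides at ωB97M-V/def2-TZVP//B3LYP-D3(BJ)/def2-SVP in the gas phase was 1.3 kcal/mol too low, which counts as a hit.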